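A: Start with the drawn reactant, `C[C:2](C/[N:6]=[CH:3]/N)=[C:4]=O`. C2 carries a methyl group and a methylene group, and it is doubly bonded to C4, the carbon that also holds the terminal oxygen. The methylene group links C2 to N6.

B: And N6 is doubly bonded to C3, which bears a hydrogen and an amino group. What does the product look like?

A: It is `C[C@:2]12C[N:6]1[C@H:3](N)[C:4]2=O`. Two bonds form: C3-C4 closes, and C2-N6 closes. C2-C4 drops to a single bond, and C3-N6 drops to a single bond. The oxygen on C4 stays doubly bonded throughout.

B: Let me count rings in the product. C2, the methylene carbon and N6 make a ring of three atoms. C2, N6, C3 and C4 make a ring of four atoms, and the two rings share one edge.

A: Yes, a bicycle from an open chain in the same step. At the transition state the reacting atoms form a ring of four atoms.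

B: Then my questions. How high is the barrier? Where on the path does the transition state lie? How far has each new bond come there? Does the path run through in one go?

A: Two conventions are needed for that. For the energies, what follows is electronic energy at B3LYP-D3(BJ)/def2-SVP in the gas phase wherever nothing else is named, with each barrier counted from the minimum at the reactant end of the path. For the bonds, bond orders are Wiberg bond orders in the IAO basis.

B: Begin near the reactant end of the stretch. What are the two gaps that have to close, and what has already been paid?

A: In the calculation, 4% into the stretch of the path in which the bonds change, the electronic energy at B3LYP-D3(BJ)/def2-SVP in the gas phase stands at 23.3 kcal/mol above the minimum at the reactant end of the path; C3-C4 is 2.23 Å long (bond order 0.10), C2-N6 is 2.23 Å long (0.03).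

B: Now the top. Where is it?

A: The computed path says that the transition state lies at 41% of the stretch of the path in which the bonds change. By a second criterion, judged by how far the bond changes have come, the transition state is central.

B: And the two new bonds at that point?

A: There, 41% into the stretch of the path in which the bonds change, the electronic energy at B3LYP-D3(BJ)/def2-SVP in the gas phase stands at 43.7 kcal/mol above the minimum at the reactant end of the path; C3-C4 is 1.70 Å long (bond order 0.67), C2-N6 is 2.08 Å long (0.38). On the comparison of the two, at the transition state, C3-C4 is further along than C2-N6.

B: Is there a measure of progress for each bond separately?

A: There is one for each. C3-C4 is half changed at 30% of the stretch of the path in which the bonds change. C2-N6 is half changed at 45% of that stretch.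

B: Does any resting point interrupt the path?

A: On that question, the path has a single stage.

B: Then look beyond the top. The thing to watch is the ring of three atoms at C2 and N6. Where do the atoms stand on the product side?

A: The calculation finds that 75% into the stretch of the path in which the bonds change, the electronic energy at B3LYP-D3(BJ)/def2-SVP in the gas phase stands at 37.7 kcal/mol above the minimum at the reactant end of the path; C3-C4 is 1.54 Å long (bond order 0.89), C2-N6 is 1.83 Å long (0.68).

B: That leaves the height itself. What is it, and does a second method give another value on the same geometries?

A: The path's own top corresponds to a barrier in electronic energy above the minimum at the reactant end of the path at B3LYP-D3(BJ)/def2-SVP in the gas phase that comes to 43.7 kcal/mol. The single-point treatment yields a barrier in electronic energy above the minimum at the reactant end of the path at ωB97M-V/def2-TZVP//B3LYP-D3(BJ)/def2-SVP in the gas phase that comes to 45.0 kcal/mol.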